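Let us read `C[C:5](=[C:4]=N)/[C:3](N)=[CH:8]/O` as drawn before we ask anything of it. C5 carries a methyl group and is double-bonded to C4, which is in turn double-bonded to a terminal nitrogen. C3 bears an amino group, and C8 carries a hydroxyl group and one hydrogen. In the product `[H]/N=[C:4]1\[C:5](C)=[C:3](N)[CH:8]1O` these four carbons make a four-membered ring. C8-C4 forms. C3-C8 drops to a single bond, C3-C5 rises to a double bond, and C5-C4 drops to a single bond. At the transition state the reacting atoms form a ring of four atoms.

How high is the climb, and what does it come to in time? For the bookkeeping, barriers are counted from the minimum at the reactant end of the path; unless something else is named they are given in free energy (low modes after Grimme, 1 M), in the gas phase, at ωB97M-V/def2-TZVP//B3LYP-D3(BJ)/def2-SVP. For this ring closure the calculation finds a 23.1 kcal/mol barrier in free energy (low modes after Grimme, 1 M) above the minimum at the reactant end of the path at ωB97M-V/def2-TZVP//B3LYP-D3(BJ)/def2-SVP in the gas phase.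

Now two words we keep using. The rate constant is what transition state theory makes of that barrier at one stated temperature, for the gas phase. The half-life is the time after which half of the starting molecules are left at that rate constant.

We obtain an Eyring rate constant of 7.7 x 10^-5 s-1 at 298.15 K (25 °C), from the free energy (low modes after Grimme, 1 M) barrier carried to that temperature, and this yields a half-life of 2.5 h at 298.15 K (25 °C), from the free energy (low modes after Grimme, 1 M) barrier carried to that temperature. That is a time counted in hours, within a working day. The other temperature brings an Eyring rate constant of 3.2 x 10^-2 s-1 at 353 K (80 °C), from the free energy (low modes after Grimme, 1 M) barrier carried to that temperature, and with it a half-life of 21.6 s at 353 K (80 °C), from the free energy (low modes after Grimme, 1 M) barrier carried to that temperature. That is a matter of seconds. Between the two lies a temperature of 32 °C at which the half-life comes to one hour.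

We hold all of these times loosely. None of these times is sharper than the barrier behind it, and a barrier at this level may be off by 3 to 5 kcal/mol, which at room temperature is a factor of about 160 to 4,600 in rate.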